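The bonds at stake in `C[CH2:8][OH:5].COc1ccccc1[C:1](C(F)F)=[O:3]>>C[CH:8]=[O:5].COc1ccccc1[C@H:1](C(F)F)[OH:3]` are four: H8-C1 and H5-O3 form, while H8-C8 and O5-H5 break. As drawn, from left to right, this step is an uncatalysed transfer of two hydrogens from an alcohol to a carbonyl group.

Read it as bookkeeping on the drawn structures. The alcohol hands over H8 from its carbon C8 and H5 from its oxygen O5. The ketone takes the former H8 on its carbonyl carbon C1 and the former H5 on its oxygen O3. C8-O5 rises to a double bond, and C1-O3 drops to a single bond. C1 also carries the difluoromethyl group and an aromatic ring, and that ring has a methoxy group on the carbon next to the one bearing C1. In the product, C1 holds four different groups.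

The saddle point and the minima on both sides were optimised at B3LYP-D3(BJ)/def2-SVP. Every other level here is a single point on those geometries. Anyone quoting a barrier for this step has to name a level, so how high is it at the level of the optimisation? And what do the other levels give for this one saddle point?

The level is B3LYP-D3(BJ)/def2-SVP in the gas phase, the energies are given in electronic energy and a barrier is counted from the separated molecules, unless something else is named. The calculation starts us off with a 15.9 kcal/mol barrier above the separated molecules, in electronic energy at B3LYP-D3(BJ)/def2-SVP in the gas phase. The opening single point, on a new basis set, comes to a 27.0 kcal/mol barrier above the separated molecules, in electronic energy at B3LYP/6-31G(d)//B3LYP-D3(BJ)/def2-SVP in the gas phase. The next one, on that same basis set, stands at a 19.8 kcal/mol barrier above the separated molecules, in electronic energy at B3LYP-D3(BJ)/6-31G(d)//B3LYP-D3(BJ)/def2-SVP in the gas phase. A new functional on the original basis set brings a 19.0 kcal/mol barrier above the separated molecules, in electronic energy at ωB97X-D/def2-SVP//B3LYP-D3(BJ)/def2-SVP in the gas phase. The final single point has a 24.6 kcal/mol barrier above the separated molecules, in electronic energy at ωB97M-V/def2-TZVP//B3LYP-D3(BJ)/def2-SVP in the gas phase.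

Now the balance between the two sides of the equation, the alcohol and ketone on the left, the aldehyde and new alcohol on the right. The level of the optimisation has a -4.2 kcal/mol reaction energy between the separate, relaxed molecules of the two sides, in electronic energy at B3LYP-D3(BJ)/def2-SVP in the gas phase. The single points, in the same sequence, open with a -2.2 kcal/mol reaction energy between the separate, relaxed molecules of the two sides, in electronic energy at B3LYP/6-31G(d)//B3LYP-D3(BJ)/def2-SVP in the gas phase. Next comes a -3.1 kcal/mol reaction energy between the separate, relaxed molecules of the two sides, in electronic energy at B3LYP-D3(BJ)/6-31G(d)//B3LYP-D3(BJ)/def2-SVP in the gas phase. Then the calculation has a -4.9 kcal/mol reaction energy between the separate, relaxed molecules of the two sides, in electronic energy at ωB97X-D/def2-SVP//B3LYP-D3(BJ)/def2-SVP in the gas phase. The sequence closes with a -4.8 kcal/mol reaction energy between the separate, relaxed molecules of the two sides, in electronic energy at ωB97M-V/def2-TZVP//B3LYP-D3(BJ)/def2-SVP in the gas phase.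

Back to the barrier: how far does each single point stand from the level of the optimisation? Taking them in the same sequence, with B3LYP-D3(BJ)/def2-SVP as the reference, B3LYP/6-31G(d)//B3LYP-D3(BJ)/def2-SVP gives a barrier, counted from the separated molecules, that is 11.1 kcal/mol higher, in electronic energy in the gas phase. Next, with B3LYP-D3(BJ)/def2-SVP as the reference, B3LYP-D3(BJ)/6-31G(d)//B3LYP-D3(BJ)/def2-SVP gives a barrier, counted from the separated molecules, that is 3.9 kcal/mol higher, in electronic energy in the gas phase. Turning to the new functional, with B3LYP-D3(BJ)/def2-SVP as the reference, ωB97X-D/def2-SVP//B3LYP-D3(BJ)/def2-SVP gives a barrier, counted from the separated molecules, that is 3.1 kcal/mol higher, in electronic energy in the gas phase. Finally, with B3LYP-D3(BJ)/def2-SVP as the reference, ωB97M-V/def2-TZVP//B3LYP-D3(BJ)/def2-SVP gives a barrier, counted from the separated molecules, that is 8.7 kcal/mol higher, in electronic energy in the gas phase.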